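The groups beside the ring-to-ring bond come first in this biaryl: `C=CCc1[cH:3][c:10](-[c:5]2[cH:7]c(cc([C@H]3C[C@](C)(O)CC[C@@H]3C(C)C)[c:1]2[OH:6])CC=C)[c:4]([OH:2])cc1`. The moving part is the bond C10-C5, which joins the two aromatic rings. Around C10-C5, C4 bears a hydroxy group, C3 bears a hydrogen, C1 bears a hydroxy group and C7 bears a hydrogen. No bond forms or breaks: this is the passage of two linked aromatic rings through a common plane. Going through the plane brings C4 past C7 and C3 past C1. A second flat form, C4 beside C1, was left out. One aromatic ring also holds a cyclohexane ring on the carbon next to C1, with an isopropyl group on that cyclohexane ring and a methyl and a hydroxy group sharing one of its carbons. Each aromatic ring carries an allyl group, remote from the moving bond. Behind the energies and geometries stands a neural network potential named OrbMol v2.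

The forecaster read the chosen passage as the easier route, with the hydroxyls on opposite sides and each oxygen pushed against a hydrogen of the other ring instead of against the other oxygen. The ring bond angles were thought able to splay and relieve those contacts, which left a moderate steric cost. The forecaster also supposed that the starting form was twisted, with one hydroxyl donating a hydrogen bond to the other oxygen or to the face of the opposite ring, and that losing this contact on the way to the plane added to the barrier. The cyclohexane ring beside C1 was taken to buttress O6 toward the axis and to limit how far its hydroxy hydrogen could turn away. The allyl groups were dismissed as too remote to do much. The same hydrogen bond was held to keep the oxygens fairly near each other, which argued against a twist approaching perpendicular.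

The calculation follows the same route as the forecast, taking shape first and energy second. How far do the rings turn on the way through the plane? The angle between the two ring planes is about 55° in the first minimum, 1° at the saddle and about 60° in the second minimum. The forecast of 60° for the twist at the start was about 5° too wide. The torsion C4-C10-C5-C1 is 179° in the transition state. The potential mimics ωB97M-V with def2-TZVPD. The next readings concern the moving bond itself and the angle at its end. C10-C5 goes from 1.49 Å through 1.51 Å at the saddle to 1.49 Å. At the transition state the angle C4-C10-C5 comes to 124°; it is 121° in the first minimum and 121° in the second minimum. Where C4 passes C7, O2···H7 closes to 1.94 Å in the transition state, and where C3 passes C1, H3···O6 closes to 1.94 Å in the transition state. How much energy does the passage cost? Gas-phase electronic energy is meant, counted from the starting form. The end lies at 0.4 kcal/mol against the start, which counts as level. The path between the minima crosses a 9.0 kcal/mol barrier. The path started from a single initial conformer. On the barrier the forecaster gave 9.5 kcal/mol, which is 0.5 kcal/mol too high.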